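Look at what sits on and next to the reacting atoms in `C[C:2](=[S:6])[O:5][c:1]1cccc(-c2ccc([N+](=O)[O-])cc2)c1>>C[C:2]([S:6][c:1]1cccc(-c2ccc([N+](=O)[O-])cc2)c1)=[O:5]`. On the left, C2 carries a methyl group, a double bond to S6 and a single bond to O5, and O5 carries the aryl ring through C1. The step drawn here, read from left to right, is a 1,3 shift of an aryl group from oxygen to sulfur in O-aryl thiono compounds.

The reactant is a thiono ester of acetic acid: the oxygen O5 stands between two carbons, C2 and C1, and the sulfur S6 is a terminal atom bonded to C2 alone. C1 is a ring carbon with no hydrogen, and each of its two ring neighbours carries one hydrogen. One of those neighbours lies between C1 and the ring carbon meta to C1 that carries a second benzene ring. That second ring has a nitro group at its para position. The molecule is neutral overall, and the only formal charges are the pair inside the nitro group.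

In this step C1-O5 breaks and C1-S6 forms. O5-C2 rises to a double bond and C2-S6 drops to a single bond. What is new in the product is a thioester: S6 bridges the ring carbon C1 and the carbonyl carbon C2, and O5 is now the terminal carbonyl oxygen on C2.

The two barriers told here count from the reactant at its lowest located minimum; in this class one molecule passes through the saddle point; all at B3LYP-D3(BJ)/def2-SVP, geometries and harmonic frequencies too, as an ideal gas at 298.15 K and 1 atm. The Gibbs free energy of activation is the electronic barrier plus the changes in zero-point energy and thermal enthalpy, plus the entropy term, which is minus the temperature times the change in entropy. This step shows 41.6 kcal/mol as electronic barrier and 40.2 kcal/mol in free energy, hence a correction of -1.4 kcal/mol. A median correction of -1.1 kcal/mol comes from 253 counted steps of the class; the range -1.8 kcal/mol to -0.4 kcal/mol covers four of five; the step told here lies inside that range. Take 1.1 kcal/mol off a further step's electronic barrier to estimate its barrier in free energy; of the class's counted steps at least four in five lay within the margin, 0.7 kcal/mol. Checked on this step itself: 40.5 kcal/mol from the rule, 40.2 kcal/mol from the calculation, a distance of 0.3 kcal/mol, inside the margin.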